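`COc1ccccc1[CH2:1][CH2:2][S@@:7](C)=[O:5]>>COc1ccccc1[CH:1]=[CH2:2].C[S:7][OH:5]`

`C[Si](C)(C)O[CH2:1][CH2:2][S@@:7](C)=[O:5]>>C[S:7][OH:5].C[Si](C)(C)O[CH:1]=[CH2:2]`

The two reactions drawn here belong to one class: read from left to right, each is a sulfoxide syn elimination.

The single change between the two structures lies in the group on C1. The 2-methoxyphenyl member carries there a benzene ring, joined to C1 through one ring carbon, with a methoxy group on the neighbouring ring carbon; the trimethylsiloxy member carries an oxygen atom bonded to a silicon atom with three methyl groups. The rest of the drawing is shared. Each reactant is a methyl sulfoxide: S7 holds a methyl group, the doubly bonded O5 and the methylene carbon C2, and C2 is joined to C1, which bears H1. In both members H1 passes from C1 to O5: the H1-O5 bond forms, while the C1-H1 and C2-S7 bonds break in the same step. C1-C2 rises to a double bond, and S7-O5 drops to a single bond. The changed group stands directly on a reacting atom, C1, which loses its bond to H1. The 2-methoxyphenyl member gives an alkene with the aryl group on C1, and the trimethylsiloxy member an alkene with the siloxy oxygen on C1. Both also give methanesulfenic acid, in which S7 keeps its methyl group and holds O5, now bearing the former H1.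

Both members' barriers are counted from the reactant at its lowest located minimum; every barrier below is an electronic energy at B3LYP-D3(BJ)/def2-SVP; gaps of 1.0 kcal/mol or less are left uncalled; each structure is the one optimised in the gas phase, with the solvent model added by a single-point calculation.

In the gas phase one finds a barrier of 25.2 kcal/mol for the 2-methoxyphenyl member and of 27.3 kcal/mol for the trimethylsiloxy member, a gap of 2.1 kcal/mol with the 2-methoxyphenyl member as the lower.

In a conductor-like polarizable continuum model of toluene the barrier is 26.1 kcal/mol for the 2-methoxyphenyl member and 28.4 kcal/mol for the trimethylsiloxy member: the two lie 2.3 kcal/mol apart, and the 2-methoxyphenyl member has the lower barrier.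

With the change of medium the 2-methoxyphenyl member's barrier moves by +0.9 kcal/mol and the trimethylsiloxy member's by +1.1 kcal/mol; with its sign, as the trimethylsiloxy member's barrier less the 2-methoxyphenyl member's, the gap reads +2.1 kcal/mol and then +2.3 kcal/mol: a move of 0.2 kcal/mol.

Across 74 counted pairs of 69 reactions in this class, a barrier's move has a median size of 1.0 kcal/mol, a gap's move one of 0.3 kcal/mol, and eight of ten gaps move by no more than 0.8 kcal/mol; 59 of the pairs have a gap that is called in the gas phase: in the conductor-like model of toluene the order is kept in 54 of these, turned round in none and too close to call in 5; the count takes in this pair too.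

If a further pair of this class is in question, the estimate of the gap in the conductor-like model of toluene is the gap in the gas phase, to within 0.8 kcal/mol in eight cases of ten; a barrier by itself moves by 1.0 kcal/mol in the median, at least twice as far as a gap (0.3 kcal/mol); these numbers are on the change of medium alone, not on how true the continuum model is.

With 0.2 kcal/mol, the move of this pair's gap lies within the allowance of 0.8 kcal/mol; the 2-methoxyphenyl member has the lower barrier in the gas phase and in the conductor-like model of toluene alike: the order holds.

How often such an estimate holds was counted on some computed cases of the class; for further cases it may hold less often.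

Outside that comparison, on the same geometries, the more reliable ωB97M-V/def2-TZVP gives gas-phase barriers of 36.6 kcal/mol for the 2-methoxyphenyl member and 40.1 kcal/mol for the trimethylsiloxy member.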